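To make in `CCC[C:7]#[N+:9][S-:8].C[C:6]#[C:1]C(F)(F)F>>CCC[c:7]1[n:9][s:8][c:6](C)[c:1]1C(F)(F)F`: the new bonds C7-C1 and S8-C6, with no bond broken outright. As drawn, from left to right, this step is a 1,3-dipolar cycloaddition of a nitrile sulfide to an alkyne.

Start with the nitrile sulfide, `CCC[C:7]#[N+:9][S-:8]`. It is a chain of three heavy atoms, C7, N9 and S8, with a triple bond between C7 and N9 and a single bond from N9 to S8. As drawn, N9 carries the formal positive charge, S8 the formal negative charge, and C7 carries none. A propyl group sits on C7, and S8 is terminal, with nothing else attached. The two ends of the chain, C7 and S8, take up the new bonds; N9 in the middle gains no new partner.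

The alkyne, `C[C:6]#[C:1]C(F)(F)F`, is neutral, with its triple bond between C1 and C6. Its two carbons carry different groups: C1 bears the trifluoromethyl group and C6 a methyl group. The alkyne is unsymmetrical, so the pairing counts as part of the step: C7, with its propyl group, joins C1, with its trifluoromethyl group, while S8 joins C6, with its methyl group. The opposite pairing is a different step.

C7-N9 and C1-C6 are both drawn triple on the left, and both stay as ring bonds on the right. What is new in the product, `CCC[c:7]1[n:9][s:8][c:6](C)[c:1]1C(F)(F)F`, is a five-membered ring of C7, N9, S8, C6 and C1, with no formal charges left; the propyl, trifluoromethyl and methyl groups are now ring substituents on C7, C1 and C6.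

The geometries come from B3LYP-D3(BJ)/def2-SVP; the barriers, electronic energies in the gas phase, count from the separated molecules. This step's barrier reads 10.6 kcal/mol at B3LYP/def2-SVP and 3.2 kcal/mol at B3LYP-D3(BJ)/def2-SVP, a move by -7.4 kcal/mol. Over 298 steps of the class, computed alike, that change has a median of -8.1 kcal/mol; its middle eight tenths run from -10.0 kcal/mol to -6.1 kcal/mol: this step lies inside that span. For a next step of this class computed alike: add the class's median to the barrier at B3LYP/def2-SVP and allow for 2.0 kcal/mol: so near the sum came to the barrier at B3LYP-D3(BJ)/def2-SVP in eight of ten or more of these steps. This step's own sum, 2.5 kcal/mol, misses its barrier at B3LYP-D3(BJ)/def2-SVP by 0.7 kcal/mol: within the allowance.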